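`CC[C@@:7]1(c2ccc([N+](=O)[O-])cc2)[CH2:2][C:6](=O)[O:5]1`

Two groups sit on C7 of the four-membered ring, an ethyl group and a phenyl ring with a nitro group para to C7, and the ring atoms bonded to C7 are the methylene carbon C2 and the oxygen O5: `CC[C@@:7]1(c2ccc([N+](=O)[O-])cc2)[CH2:2][C:6](=O)[O:5]1>>CC[C:7](c1ccc([N+](=O)[O-])cc1)=[O:5].O=[C:6]=[CH2:2]`.

As drawn, from left to right, this step is a [2+2] cycloreversion of a beta-lactone to a ketene and a carbonyl compound.

The reactant, `CC[C@@:7]1(c2ccc([N+](=O)[O-])cc2)[CH2:2][C:6](=O)[O:5]1`, is the lactone. C7 carries four different groups there and is a stereocentre, and C6 is the carbonyl carbon of the cyclic ester, with single bonds to O5 and C2.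

Two molecules stand on the product side. One is the aryl ethyl ketone `CC[C:7](=[O:5])c1ccc([N+](=O)[O-])cc1`, whose carbonyl carbon is C7 and whose carbonyl oxygen is O5. The other is ketene itself, `[CH2:2]=[C:6]=O`, with C2 as its methylene end and C6 as its central carbon.

Two ring bonds break: C2-C7 and O5-C6. The drawing has no bond between atoms that were unbonded in the reactant. C7-O5 rises to a double bond. C2-C6 rises to a double bond as well, and C6 ends with two double bonds, one to C2 and one to its unlabelled oxygen. C7 carries three groups in the ketone, so the stereocentre is gone, and the new carbonyl group stands directly on the phenyl ring. The formal charges of the drawing sit on the nitro group, on none of the reacting atoms.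

Energies, geometries and harmonic frequencies alike come from B3LYP-D3(BJ)/def2-SVP, gas phase; for both reaction energies the reactant side's energy is taken off the product side's: a difference between the separate, relaxed molecules of the two sides; the class is one in which one molecule becomes two. This step has an electronic reaction energy of 26.6 kcal/mol; with zero-point energy it stands at 21.7 kcal/mol: a correction of -4.9 kcal/mol. Zero-point energy is what vibrations hold even at absolute zero; one molecule ends as two, so some vibrations have turned into free motion, and the product side holds less zero-point energy. Over all 8,144 computed steps in which one molecule becomes two, whatever their class, none larger than 24 non-hydrogen atoms, the corrections centre on a median of -3.8 kcal/mol, with four in five between -5.0 kcal/mol and -2.4 kcal/mol; a step of an unknown class can go by this: take 3.8 kcal/mol off its electronic reaction energy, give or take 1.4 kcal/mol. Within the class, over 167 counted steps, the correction has its median at -5.1 kcal/mol; -5.8 kcal/mol to -4.6 kcal/mol holds four of five; this step lies inside that range. For a further step of the class: take 5.1 kcal/mol off its electronic reaction energy to obtain the one with zero-point energy; margin 0.7 kcal/mol, as far as that range reaches from the median; the two margins come from how far the corrections scatter; the error of the level itself is in neither. On this step, by the count of molecules alone, 26.6 kcal/mol less 3.8 kcal/mol gives 22.8 kcal/mol, 1.1 kcal/mol from the computed 21.7 kcal/mol: inside the count's margin of 1.4 kcal/mol. Worked with the class's median, 26.6 kcal/mol less 5.1 kcal/mol comes to 21.5 kcal/mol, 0.2 kcal/mol from the computed 21.7 kcal/mol, inside the class's margin of 0.7 kcal/mol; the nearer estimate is the class's.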